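Student: How high is the barrier when `[H][H]` adds to `C/C=C/[N:8]=[C:7]=N`, and what does the transition state look like?

Tutor: Let us begin with somebody who saw only the drawn structures. The forecaster thought of a four-centre arrangement as a hard place for a hydrogen molecule to react. It reasoned that the hydrogen molecule has to be stretched and polarised while the new bonds would be far from made, and that the overlap in such an arrangement should be poor. Some help was expected from the reactant itself. The forecaster judged C7 to be a good acceptor for the hydride-like hydrogen, and it thought that the lone pair on N8 could take up the proton-like one. The propenyl group on N8 was expected to spread charge and so to bring the barrier down a bit, and the forecaster thought that it would also leave N8 somewhat weaker as a base. From these points the forecaster reasoned toward its value for the barrier. For the geometry, the forecaster pictured the hydrogen molecule stretched past its normal length but not broken, and it expected the bond from nitrogen to hydrogen to be partly made. It reasoned that heat is released yet much bonding must be reorganised, so the transition state should be central.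

Now the structures as drawn. The whole reaction is `C/C=C/[N:8]=[C:7]=N.[H][H]>>[H]/N=[CH:7]/[NH:8]/C=C/C`. C7-Ha forms, N8-Hb forms and Hb-Ha breaks, while N8-C7 drops to a single bond. The product is one molecule, `[H]/N=C/N/C=C/C`. At the saddle point the reacting atoms form a ring of four atoms.

The RGD1 data set gives the saddle point and the energies: electronic energies at B3LYP-D3/TZVP in the gas phase, each side as the set optimised it, each molecule on its own. Ours, on the set's geometries, are the bond orders (Wiberg, IAO basis) and the IAO charges, at B3LYP-D3(BJ)/def2-SVP. The set assigned the saddle point to this reaction with a trained classifier, and it reports no path followed from it at a DFT level.

Take the hydrogen molecule to begin with. The optimised saddle point has an Hb-Ha distance of 1.00 Å at the transition state. On that length, the forecast of 1.05 Å for Hb-Ha was 0.05 Å too long, which counts as a hit. Next comes the contact of Hb with nitrogen, where the geometry shows an N8-Hb distance of 1.39 Å. The forecast of 1.35 Å for N8-Hb was 0.04 Å too short, which counts as a hit. The third side of the ring is a C7-Ha distance of 1.51 Å.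

The bond orders tell how far each bond has changed in this one picture. For the bond that breaks, Hb-Ha has made 65% of its change in bond order. For the two new bonds, C7-Ha has made 41% of its change in bond order, and N8-Hb has made 38% of its change in bond order. Over the set, the three forming and breaking bonds have made 48% of their change in bond order on average. As for where the saddle point stands between the two sides: the blind forecast that the transition state would be central holds: the transition state is central.

The energies remain. For the step as a whole the calculation finds a reaction energy that comes to -28.0 kcal/mol. The way back has a reverse barrier above the product that comes to 91.1 kcal/mol. Your question about the height is answered by a barrier above the separate reactants that comes to 63.0 kcal/mol. Here the blind forecast of 55.0 kcal/mol for the barrier was 8.0 kcal/mol too low.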